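`CN[CH:7]([OH:3])[C:5](C)(C)O`

C5-H3 is the new bond to be made here; H3-O3 and C5-C7 have to be broken, and you read all of this off the reaction as drawn: `CN[CH:7]([OH:3])[C:5](C)(C)O>>CN[CH:7]=[O:3].C[CH:5](C)O`. What is called its class here: steps of two public data sets, computed anew, whose bonds form, break and change in order between the same elements and in the same pattern as this one's.

What do you have in front of you? One neutral reactant, open-chained, with no ring anywhere in it, and no atom carrying a formal charge. Its backbone is the single bond C5-C7, joining two neighbouring carbons. What sits on C7? A hydrogen, the hydroxyl group of O3 with its hydrogen H3, and a methylamino group whose nitrogen carries one methyl group and one hydrogen. And on C5? Two methyl groups and a second hydroxyl group, so C5 bears no hydrogen in the reactant.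

Now take the bonds one at a time. H3-O3 breaks, and C5-H3 forms: the hydrogen H3 changes partner, from oxygen to carbon. In the same step C5-C7 breaks, and the molecule comes apart: one molecule on the left, two on the right. C7-O3 rises to a double bond.

Which atoms take part? C5, C7, O3 and H3. At the saddle point these reacting atoms form a ring of four atoms. The nitrogen, the methyl groups and the second hydroxyl group keep their bonds throughout.

What is new in the products? C7 now bears a carbonyl oxygen beside its hydrogen and the methylamino nitrogen, and that fragment is the formamide of methylamine. C5 now bears the former H3 where it was bonded to C7, beside its two methyl groups and its hydroxyl group, and that fragment is isopropanol.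

The geometries come from B3LYP-D3(BJ)/def2-SVP; the barriers, electronic energies in the gas phase, count from the minimum at the reactant end of the path. 65.6 kcal/mol at B3LYP/def2-SVP, 66.9 kcal/mol at B3LYP-D3(BJ)/def2-SVP: this step's barrier moves by +1.3 kcal/mol between the two. For that change the class's median is 0.0 kcal/mol over 194 steps computed alike; eight of ten lie between -0.4 kcal/mol and +0.4 kcal/mol; this step lies over the upper end of that span. Between B3LYP/def2-SVP and B3LYP-D3(BJ)/def2-SVP the class's median move is small, 0.0 kcal/mol: on a next step of this class computed alike it is the allowance that counts: 0.4 kcal/mol around the barrier at B3LYP/def2-SVP with the median added, as in eight of ten or more of these steps. For this step the sum is 65.6 kcal/mol and the barrier at B3LYP-D3(BJ)/def2-SVP 66.9 kcal/mol: 1.3 kcal/mol apart, outside the allowance; taken as it is, the barrier at B3LYP/def2-SVP misses that at B3LYP-D3(BJ)/def2-SVP by 1.3 kcal/mol; this step is one of the 194 steps counted.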